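`C[N:9](C)[C:6][CH2:7]F`

I read a drawing like this the way I read any reaction drawing: by what hangs on which atom. The reacting carbon C6 carries the dimethylamino nitrogen N9 and the carbon C7, and in the reactant it has those two neighbours only. C7 next door carries the fluorine and two hydrogens, and one of these hydrogens is named H7. The step as drawn is `C[N:9](C)[C:6][CH2:7]F>>C[N:9](C)/[CH:6]=[CH:7]\F`. The step drawn here, read from left to right, is a 1,2-shift of hydrogen in a singlet carbene.

Now tick off the right-hand side against the left. The former H7 stands on C6 there, and the other hydrogen stays on C7 with the fluorine. The dimethylamino group stays on C6, with its two methyl groups drawn the same on both sides. So H7-C6 forms, H7-C7 breaks, and C7-C6 rises to a double bond. N9-C6 is drawn single on both sides. H7 is the one atom that changes its carbon in the drawing. C6 goes from two neighbours to three, and C7 goes from four neighbours to three. That is the bookkeeping, and the rest has to come from the calculation. What I want from it is practical: where the top of the climb comes, how far the bonds have gone there, how high that top stands and how the two ends of the path compare.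

Two conventions come before any numbers. Unless something else is named, an energy here is an electronic energy at B3LYP-D3(BJ)/def2-SVP in the gas phase, and a barrier is counted from the minimum at the reactant end of the path. By bond order is meant the Wiberg bond order in the IAO basis, by charge the IAO charge. Along the path the bonds change in one stage.

Take H7 and its two bonds, H7-C6 and H7-C7, as the things to watch along the path. 4% into the stretch of the path in which the bonds change, the electronic energy at B3LYP-D3(BJ)/def2-SVP in the gas phase stands at 7.0 kcal/mol above the minimum at the reactant end of the path; H7-C6 is 1.78 Å long (bond order 0.06), H7-C7 is 1.13 Å long (0.85).

Where does the transition state lie? The transition state comes at 49% of the stretch of the path in which the bonds change. How far have the two bonds to H7 changed there? The two forming and breaking bonds have made 48% of their change in bond order at the transition state, on average: by that measure (under 40% early, over 60% late) it is central; where it lies on the way, in per cent of the stretch, is another measure. At that spot the pair to read is again H7-C6 and H7-C7. 49% into the stretch of the path in which the bonds change, the electronic energy at B3LYP-D3(BJ)/def2-SVP in the gas phase stands at 26.2 kcal/mol above the minimum at the reactant end of the path; H7-C6 is 1.34 Å long (bond order 0.43), H7-C7 is 1.34 Å long (0.46). The point at 49% of that stretch is not the path's end: its energy stands 54.8 kcal/mol above the minimum at the product end of the path. The step as a whole has a reaction energy in electronic energy between the minima at the two ends of the path at B3LYP-D3(BJ)/def2-SVP in the gas phase that comes to -28.6 kcal/mol.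

How high is the barrier that H7 has to get over? The calculation gives a 26.2 kcal/mol barrier in electronic energy above the minimum at the reactant end of the path at B3LYP-D3(BJ)/def2-SVP in the gas phase. Beside it stands a 28.4 kcal/mol barrier in electronic energy above the minimum at the reactant end of the path at ωB97M-V/def2-TZVP//B3LYP-D3(BJ)/def2-SVP in the gas phase.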